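`CC[n:6]1[n:2][c:5](C2CCCC2)[o:4][c:1]1=O`

An ethyl group sits on N6 and a cyclopentyl group on C5 in the reaction `CC[n:6]1[n:2][c:5](C2CCCC2)[o:4][c:1]1=O>>CC[N-:6][N+:2]#[C:5]C1CCCC1.O=[C:1]=[O:4]`. As drawn, from left to right, this step is a loss of carbon dioxide from a 1,3,4-oxadiazol-2(3H)-one to a nitrile imine. The reactant is a neutral five-membered ring whose members run N6, N2, C5, O4, C1. C1 carries an exocyclic carbonyl oxygen and is bonded to both O4 and N6. N2 bears no substituent and lies between N6 and C5, while O4 bridges C5 and C1. Two ring bonds are lost: C5-O4 breaks and N6-C1 breaks. These two cuts divide the ring into a fragment of three ring atoms, N6, N2 and C5, and a fragment of two, C1 and O4. No bond forms between atoms that are unbonded in the reactant. One product is an open-chain neutral molecule in which C5-N2 is drawn as a triple bond and N2-N6 as a single bond. In it, N2 carries a formal positive charge and N6 a formal negative charge. The other product is carbon dioxide, in which C1 is joined by double bonds to O4 and to the oxygen of the carbonyl group. A reaction energy is the difference between the separate, relaxed molecules of the two sides; only the level of the energy changes: the geometries are those of B3LYP-D3(BJ)/def2-SVP; the comparison is of electronic energies in the gas phase. For this step the calculation gives a reaction energy of 47.1 kcal/mol at B3LYP/def2-SVP and of 49.5 kcal/mol at B3LYP-D3(BJ)/def2-SVP; the shift is +2.4 kcal/mol. Over 111 counted steps of this class, the shift has its median at +4.6 kcal/mol; +3.9 kcal/mol to +5.1 kcal/mol holds eight of ten; this step, one of those counted, lies under that span. Given a further step of the class, its reaction energy at B3LYP/def2-SVP plus 4.6 kcal/mol stands for the one at B3LYP-D3(BJ)/def2-SVP, usually to within 0.7 kcal/mol (how far the span above reaches from its median); it is the shift's spread that the margin measures: how near either level comes to the true value is another matter. For this step the rule yields 47.1 kcal/mol plus 4.6 kcal/mol, that is 51.7 kcal/mol; at B3LYP-D3(BJ)/def2-SVP the calculation gives 49.5 kcal/mol; the difference, 2.2 kcal/mol, is outside the margin.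

How often such an estimate holds was counted on some computed cases of the class; for further cases it may hold less often.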